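`[Cu:3]<-1(<-[C:4]2N(C)C(C)=C(C)N2C)([B:5]2OCCO2)<-[CH2:1]=[CH:2]1Cc1cc(c(cc1)OCc1cn(nn1)Cc1ccc(C)cc1)OC`

Next to Cu3 we see the alkene C1-C2, held side-on, and its C2 end carries a benzyl group. That benzyl ring bears a methoxy group and, beside it, a triazolylmethyl ether capped by a methylbenzyl group. We put the whole step on the board: `[Cu:3]<-1(<-[C:4]2N(C)C(C)=C(C)N2C)([B:5]2OCCO2)<-[CH2:1]=[CH:2]1Cc1cc(c(cc1)OCc1cn(nn1)Cc1ccc(C)cc1)OC>>[Cu:3]([C@H:2]([CH2:1][B:5]1OCCO1)Cc1ccc(c(c1)OC)OCc1nnn(c1)Cc1ccc(C)cc1)<-[C:4]1N(C)C(C)=C(C)N1C`

Let us name the event. The step is an insertion of an alkene into a copper-boron bond that leaves copper on the inner carbon. Now we look at the other partners of the copper. At the start Cu3 holds a tetramethyl imidazolylidene carbene and a boryl group. B5 sits in a ring with both its oxygens, tied together by an ethylene bridge, and C4 sits between the ring nitrogens of the carbene. Now we trace the moving atoms. As drawn, C1-B5 forms, and Cu3-B5 and Cu3-C1 break. In the end drawing Cu3 keeps C2 and C4, and C2 is a stereocentre bearing the benzyl group. This is a single step of the cycle, from a complex treated as already formed.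

The drawing leaves us some questions. Does the opposite orientation of the alkene enter our story? The drawing set the direction of addition, the calculation did not choose it, and the direction with Cu3 on C1 is not part of this account. What spin do we assign? All three points were calculated with paired spins, as a singlet. And do the triazole or the ether take any part? No other reactive group of the molecule was tried. A neural network potential named OrbMol v2 yielded the coordinates and energies; OrbMol v2 approximates ωB97M-V/def2-TZVPD, and a small network trained at this level on similar steps corrected geometries and energies alike.

We begin the geometry with the copper and its departing neighbours. At the outset Cu3-B5 is 2.04 Å, at the top 2.11 Å. Cu3-C1 stands at 2.02 Å at the top, against 2.03 Å at the outset and 2.94 Å at the finish. Now we turn to the alkene carbons. C2-C1 passes from 1.39 Å at the outset to 1.49 Å at the top and to 1.55 Å at the finish. Next we follow the atom that keeps the metal. Cu3-C2 passes from 2.11 Å through 2.02 Å at the top to 1.96 Å. The carbene stays on the copper from start to end. Cu3-C4 moves from 1.97 Å through 1.91 Å at the top to 1.94 Å. How far has the new bond come at the saddle point? The saddle-point length of C1-B5 is left out, as the method fixes it less well. C1-B5 is 1.56 Å at the finish.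

Now we turn to the energies. Gas-phase electronic energy is meant, measured from the first minimum. The step takes a climb of 10.6 kcal/mol to the saddle point. One initial conformer stands behind the barrier. Past the saddle point we reach the product complex. The second minimum sits 24.4 kcal/mol below the first. From there we read a barrier of 35.0 kcal/mol for the way back. The electronic energies hold no zero-point energy.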